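Which bonds change in the step `N[C:4](N/[C:7](N)=[CH:3]/O)=[O:2]>>N[C@:4]12N[C@@:7]1(N)[C@@H:3](O)[O:2]2`, how high is its barrier, and what margin belongs on a further step like it? The bonds change in a ring of four atoms at the saddle point: C4, C7, C3 and O2. A carbon-carbon bond forms, a carbon-oxygen bond forms, a carbon-carbon double bond becomes a single bond and a carbon-oxygen double bond becomes a single bond: this pattern the step shares with the other members of its class, steps that start from one molecule, all from a public data set, all recomputed at one level. The class takes in which changing bonds share an atom and leaves out all else in a structure; in size the members go up to 9 non-hydrogen atoms. The reactant is a urea with an alkene on one of its nitrogens. C4 carries an amino group, the double bond to O2 and the nitrogen that links it to C7. C7 carries another amino group and the double bond to C3, and C3 carries a hydroxyl group and one hydrogen. The new bond C4-C7 forms between the carbonyl carbon and the alkene carbon on the linking nitrogen, and the new bond C3-O2 forms between the hydroxyl-bearing alkene carbon and the carbonyl oxygen. C7-C3 drops to a single bond, and C4-O2 drops to a single bond. The product is a bicycle of two new rings that share C4-C7: a three-membered ring closed by the linking nitrogen and a four-membered ring closed by C3 and O2. C4 now bears two nitrogens, C7 and O2; C7 bears two nitrogens, C4 and C3; C3 bears a hydroxyl group, one hydrogen, C7 and O2. In this class one molecule passes through the saddle point; level, geometries and harmonic frequencies: B3LYP-D3(BJ)/def2-SVP, gas phase; both barriers count from the minimum at the reactant end of the path. Zero-point energy is what a molecule's vibrations keep at absolute zero; a barrier takes in its change from starting point to saddle point. The electronic barrier of this step, 94.9 kcal/mol, becomes 94.2 kcal/mol with zero-point energy: the correction amounts to -0.7 kcal/mol. The class is counted over 107 steps: their median correction is -1.6 kcal/mol, and four in five of them fall between -2.5 kcal/mol and -1.0 kcal/mol; the step told here lies over that range. Taking 1.6 kcal/mol off the electronic barrier of each of these steps gave the one with zero-point energy to within 0.9 kcal/mol in at least four cases in five: the margin to keep. What the median correction gives here, 93.3 kcal/mol, misses the computed 94.2 kcal/mol by 0.9 kcal/mol: inside the margin; the margin is the longer of that range's two sides from the median, so a step beyond the end nearer the median can still lie inside it.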